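In the reactant, `C[Si:3](C)(C)[C:8](C1CC1)=[O:7]`, the carbonyl carbon C8 bears a cyclopropyl group and a trimethylsilyl group through its silicon atom Si3, and O7 is the carbonyl oxygen. The step as drawn is `C[Si:3](C)(C)[C:8](C1CC1)=[O:7]>>C[Si:3](C)(C)[O:7][C:8]C1CC1`. The step drawn here, read from left to right, is a 1,2-shift of silicon from carbon to oxygen in an acylsilane. The product is `C[Si:3](C)(C)[O:7][C:8]C1CC1`, an isomer of the reactant, in which the trimethylsilyl group stands on O7. Si3-O7 is the new bond, between the silicon and the former carbonyl oxygen. Si3-C8 breaks, which detaches the silicon from the carbonyl carbon. C8-O7 drops to a single bond, and O7 bridges Si3 and C8 in the product. C8 has three neighbouring atoms in the reactant and two in the product. The product is a carbene, drawn neutral, with C8 as its carbene carbon. The class is one in which one molecule becomes another; the level is B3LYP-D3(BJ)/def2-SVP in the gas phase, for geometries and harmonic frequencies too; for both reaction energies the reactant side's energy is taken off the product side's: a difference between the reactant and the product, each at its lowest located minimum; free energies are for ideal gases at 298.15 K, each species at 1 atm. The electronic reaction energy of this step, 27.4 kcal/mol, becomes 26.9 kcal/mol in free energy: the correction amounts to -0.5 kcal/mol. This correction is made of -0.8 kcal/mol in zero-point energy and thermal enthalpy and +0.3 kcal/mol in the entropy term. Over all 14,077 computed steps in which one molecule becomes another, whatever their class, none larger than 26 non-hydrogen atoms, 0.0 kcal/mol is the median correction, and from -1.7 kcal/mol to +2.8 kcal/mol lie four in five; where no class is known, nothing is added to the electronic reaction energy; keep a margin of 2.8 kcal/mol. Among 105 counted steps of this class the median correction is -0.8 kcal/mol; -1.5 kcal/mol to -0.1 kcal/mol holds four in five; the step told here stands inside that range. To estimate the reaction energy in free energy of a further step of this class, take 0.8 kcal/mol off its electronic reaction energy and allow 0.7 kcal/mol, that range's farthest reach from its median; such a margin covers the correction alone and says nothing of how accurate either reaction energy is. Worked on this step, the rule by the count of molecules keeps 27.4 kcal/mol; computed: 26.9 kcal/mol; 0.5 kcal/mol apart, inside the count's margin of 2.8 kcal/mol. The class's rule on this step: 27.4 kcal/mol less 0.8 kcal/mol gives 26.6 kcal/mol, 0.3 kcal/mol from the computed 26.9 kcal/mol, inside the class's margin of 0.7 kcal/mol; the nearer estimate is the class's.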